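At one end of `C[C:4](=[O:2])[N:5]([CH:1]1CCCC1)[C@H:3]1CCC(=O)c2ccccc21`, case A, lies a benzene ring fused to a cyclohexanone ring. The ring carbon C3, bonded directly to the benzene ring and remote from the ketone carbon, carries N5. That nitrogen also holds a cyclopentyl ring through C1 and an acetyl group through C4, whose oxygen is O2. At one end of `C[C@@](O)(c1cc[c:12]([C:11]([N:6]([CH:7]2CCCCC2)[CH2:8][CH:10]2CC2)=[O:9])cc1)C(F)(F)F`, case B, a carbon bears a hydroxyl, a methyl and a trifluoromethyl group and sits on a benzene ring. Across that ring, C12 holds the carbonyl carbon C11, which is bonded to O9 and N6. The nitrogen N6 carries a cyclohexyl ring through C7 and a methylene carbon C8, and C8-C10 leads into a cyclopropyl ring. In each the step is a turn about the bond from carbon to nitrogen of a tertiary amide. Both axes join a carbonyl carbon to a nitrogen that holds two carbon groups, and the carbonyl oxygen serves as the reference for reading their sides. At the axes the drawings part: C4 carries a methyl group while C11 carries a benzene ring, and N5 holds two ring carbons while N6 holds one ring carbon and one methylene carbon. Behind coordinates and energies stands a neural network potential named OrbMol v2. The turn about the axis carries one nitrogen substituent away from the oxygen and brings the other toward it. C1 and C3 of case A trade places: C1 is on the side of O2 in the first minimum, C3 in the second minimum. C4-N5 of case A moves from 1.36 Å through 1.44 Å in the transition structure to 1.37 Å. The measure is gas-phase electronic energy, from the starting minimum. The passage takes an 18.0 kcal/mol barrier for case A. Each barrier comes from one starting conformer only. The end of case A lies 2.2 kcal/mol above the start. OrbMol v2 was built to copy ωB97M-V in def2-TZVPD. The same reading by sides applies to the second drawing. In the first minimum C8 of case B stands on the side of O9, and in the second minimum C7 does. The torsion angle O9-C11-N6-C8 of case B is about 5° in the first minimum, 70° in the transition state and about 160° in the second minimum. The torsion angle O9-C11-N6-C7 of case B reads -61° at the transition state, against about -165° in the first minimum and about -10° in the second minimum. At the transition state C8 and C7 of case B straddle the carbonyl plane and lean toward O9. In the first minimum C11-N6 of case B is 1.36 Å, at the transition state 1.44 Å, in the second minimum 1.36 Å. The sum of the three bond angles at N6 of case B reads about 340° in the transition state, against 359° in the first minimum and 359° in the second minimum. C11-O9 of case B reads 1.21 Å in the transition structure, against 1.22 Å in the first minimum and 1.22 Å in the second minimum. Each molecule has one located saddle point here, and more may exist. The neighbouring groups join in: a turn about C12-C11 of case B comes with the motion, and the group joined through N6-C8 of case B turns as well. In the first minimum the dihedral angle C11-N6-C8-C10 of case B is about 90°, at the transition state 67°, in the second minimum about -40°. The motion takes a climb of 13.0 kcal/mol to the saddle point for case B and leaves a return barrier of case B of 10.5 kcal/mol. The end of case B lies 2.5 kcal/mol above the start. The barrier of case A is 5.0 kcal/mol higher than that of case B. The ketone of the first drawing and the hydroxyl-bearing carbon of the second sit at the far ends of their structures. These molecules differ in more than the groups beside the axis.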